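`c1ccc([CH:3]=[N+:7]=[N-:2])cc1.c1coc([C:8]#[CH:9])c1`

Let us begin at the board with the ring of five atoms in which the bonds change: C3, N7, N2, C8 and C9. Here is the reaction as drawn, with the labels on those atoms: `c1ccc([CH:3]=[N+:7]=[N-:2])cc1.c1coc([C:8]#[CH:9])c1>>c1ccc([C@H:3]2[N:7]=[N:2][C:8](c3ccco3)=[CH:9]2)cc1`. As drawn, from left to right, this step is a 1,3-dipolar cycloaddition of a diazo compound to an alkyne.

Now we read the two partners. On the left we have a chain of three atoms. C3 carries a hydrogen and a phenyl ring, and a double bond joins it to N7. N7 bears a formal positive charge, and a double bond joins it to N2, the end of the chain, which bears a formal negative charge. The other partner is a terminal alkyne. C8 carries a furan ring, attached through the ring carbon next to the oxygen. C9 carries a hydrogen, and a triple bond links C8 and C9.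

On the right of the arrow, all five labelled atoms stand in one ring, and the formal charges are gone. C3 is now joined to C9, and N2 is now joined to C8, so two bonds form: C3-C9 and N2-C8. C3-N7 drops to a single bond. C8 and C9 are linked by a double bond in the drawn ring, and N2 and N7 are joined by a double bond on both sides of the arrow. C3 keeps its phenyl ring and its hydrogen, and C8 keeps its furan ring.

Two conventions hold for everything that comes. Unless the sentence names something else, read every energy as electronic energy at B3LYP-D3(BJ)/def2-SVP in the gas phase and every barrier as measured from the complex of the two partners. Also, the charges are IAO charges and the bond orders are of Wiberg's kind, in the IAO basis. The path has a single stage.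

Where does the transition state lie? The transition state is reached at 31% of the stretch of the path in which the bonds change. At that place we look at C3 and C9, and at N2 and C8, the atoms of the two new bonds: 31% into the stretch of the path in which the bonds change, the electronic energy at B3LYP-D3(BJ)/def2-SVP in the gas phase stands at 16.7 kcal/mol above the complex of the two partners; C3-C9 is 2.21 Å long (bond order 0.31), N2-C8 is 2.36 Å long (0.23).

How high is the barrier? The calculation gives a barrier that comes to 16.7 kcal/mol in electronic energy above the complex of the two partners at B3LYP-D3(BJ)/def2-SVP in the gas phase. Beside it stands a barrier that comes to 18.4 kcal/mol in electronic energy above the complex of the two partners at ωB97M-V/def2-TZVP//B3LYP-D3(BJ)/def2-SVP in the gas phase.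

How far have the two forming bonds come at the transition state? At the transition state the two forming bonds stand, on average, at 26% of their change in bond order; under 40% counts as early and over 60% as late, so it is early; the per cent of the stretch measures something else, the place on the way.

We then turn once again to C3 with C9 and to N2 with C8: 98% into the stretch of the path in which the bonds change, the electronic energy at B3LYP-D3(BJ)/def2-SVP in the gas phase stands at 33.9 kcal/mol below the complex of the two partners; C3-C9 is 1.54 Å long (bond order 0.99), N2-C8 is 1.58 Å long (0.96). The point at 98% of that stretch is not the path's end: its energy stands 11.7 kcal/mol above the minimum at the product end of the path. For the step we have a -45.6 kcal/mol reaction energy in electronic energy between the minima at the two ends of the path at B3LYP-D3(BJ)/def2-SVP in the gas phase.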